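`COC(OC)[C:1](/[CH:3]=[N:5]/C)=[N+:7]=[N-:9]`

Which bonds have to be made and broken, among C1, C3, N5, N7 and N9, to pass from one side of `COC(OC)[C:1](/[CH:3]=[N:5]/C)=[N+:7]=[N-:9]>>COC(OC)[c:1]1[cH:3][n:5](C)[n:9][n:7]1` to the other?

The step drawn here, read from left to right, is a ring closure of an alpha-diazoimine to a 1,2,3-triazole.

What stands on the left? An open chain: the imine carbon C3 is joined to C1, the carbon of the diazo group, and N5 is the imine nitrogen. The diazo group ends in N9, which bears the formal negative charge, while the inner nitrogen N7 bears the formal positive one. N9 and N5 are the two ends of the chain that have to meet.

What stands on the right? The triazole, a five-membered ring with no formal charges on any of its atoms.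

Which bond is new? N5-N9 forms, and it closes the ring through C1, C3, N5, N9 and N7. As drawn, no bond breaks: the step makes one new link between atoms and takes none away.

Which drawn bond orders change? With the ring written in one form of alternating single and double bonds, C3-C1 rises to a double bond, and N5-C3 and C1-N7 each drop to a single bond.

What sits at the reacting atoms? N5 carries a methyl group, C3 a hydrogen, and C1 a dimethoxymethyl group.

Throughout this class one molecule becomes another; the two reaction energies told here are taken between the reactant and the product, each at its lowest located minimum, as the product side's energy less the reactant side's; a single level serves throughout, B3LYP-D3(BJ)/def2-SVP in the gas phase, for geometries and harmonic frequencies too; each species counts as an ideal gas at 1 atm, 298.15 K. This step has an electronic reaction energy of -23.0 kcal/mol; in free energy it stands at -19.8 kcal/mol: a correction of +3.2 kcal/mol. By itself the entropy term is +1.8 kcal/mol: no molecule is gained or lost, so little free motion is traded for vibration or back; beside the entropy term stands +1.4 kcal/mol of zero-point energy and thermal enthalpy. Leaving the class aside and counting all 14,077 computed steps in which one molecule becomes another, none larger than 26 non-hydrogen atoms, the median correction is 0.0 kcal/mol, four in five from -1.7 kcal/mol to +2.8 kcal/mol; a step of an unknown class can go by its electronic reaction energy alone, give or take 2.8 kcal/mol. Within the class, over 92 counted steps, the correction has its median at +3.1 kcal/mol; +2.3 kcal/mol to +3.7 kcal/mol holds four of five; this step lies inside that range. The class's rule gives a further step's reaction energy in free energy as its electronic reaction energy plus 3.1 kcal/mol, give or take 0.8 kcal/mol (how far that range reaches from its median); what the margin covers is the correction's spread, not the error of a reaction energy. On this step the coarser rule adds nothing: -23.0 kcal/mol against -19.8 kcal/mol computed, 3.2 kcal/mol apart, outside the coarser rule's margin of 2.8 kcal/mol. The class's rule yields -23.0 kcal/mol plus 3.1 kcal/mol, that is -19.9 kcal/mol, and leaves 0.1 kcal/mol to the computed -19.8 kcal/mol: inside the class's margin of 0.8 kcal/mol; on this step the class's rule is the closer of the two.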